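`C[C:5]#[N+:1][N-:9]/[C:2](C)=[N:3]/c1cccc(Cl)c1`

One bond has to be made, C5-N3, and every other link between atoms stays in place, in the reaction `C[C:5]#[N+:1][N-:9]/[C:2](C)=[N:3]/c1cccc(Cl)c1>>C[c:5]1[n:1][n:9][c:2](C)[n:3]1-c1cccc(Cl)c1`. The step drawn here, read from left to right, is a ring closure of an N-imidoyl nitrile imine to a 4H-1,2,4-triazole.

What is the reactant? Read from the left, it is a chain of five labelled atoms: C5, N1, N9, C2 and N3. C5 is joined by a triple bond to N1, which bears a formal positive charge. N1 is joined to N9, which bears a formal negative charge. N9 is joined by a single bond to C2, and C2 is joined by a double bond to N3.

What sits on and next to the reacting atoms? The two atoms that meet are the ends of the chain. C5 bears a methyl group. N3 bears a phenyl ring with a chlorine atom at the meta position. C2, next to N3, bears a second methyl group. N1 and N9 bear no substituent beyond the atoms of the chain.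

What is the product? It has a five-membered ring of three nitrogens and two carbons, and it carries no formal charge. Around the ring, C5 is bonded to N1 and N3, and C2 is bonded to N9 and N3, with N1 and N9 bonded to each other. The methyl groups stay on C5 and C2, and the chlorophenyl ring stays on N3, which now has three bonds to carbon.

How do the drawn bonds change? The new C5-N3 bond closes the ring, and no bond is broken as drawn. In the drawing of the product with alternating bonds, C2-N3 drops to a single bond. N9-C2 rises to a double bond. C5-N1 goes from the triple bond of the reactant to a double bond. The formal charges on N1 and N9 disappear in the same step.

Where along this path does the saddle point lie, and where does that place stand among the steps of its class?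

Energies are electronic, at B3LYP-D3(BJ)/def2-SVP in the gas phase, counted from the minimum at the reactant end of the path; how far a bond has come means the share made of its change in Wiberg bond order between the path's two ends. This step's barrier is 5.3 kcal/mol and its reaction energy -50.3 kcal/mol. The saddle point in numbers: C5-N3 2.47 Å (bond order 0.17).

The 39 steps of its class, computed alike, have a median of 11% for how far the forming bond has come at the saddle point, and eight of ten lie between 10% and 12%; here it is 11%: this step lies at that median. Cut in two at their median reaction energy, -50.8 kcal/mol, these steps stand so: the more downhill half has its saddle points at a median of 11%, the other half at 11%: within a point of each other: in this class the two halves do not part; this step is of the less downhill half. From class to class: of the 167 classes computed alike, the third whose median reaction energies are the most downhill (-107.9 kcal/mol to -35.0 kcal/mol) has its classes' saddle points at a median of 26%, the middle third 39%, the third at the uphill end (-7.8 kcal/mol to +38.4 kcal/mol) 51%; this step's class, at -50.8 kcal/mol, is of the first third; for related steps textbooks know this direction, the more downhill the earlier the saddle point, as the Hammond postulate. In this step's class the bonds have come within one point of the class's median in eight of ten or more of the steps: so much to allow for on a next step of the class. For steps of this kind the more reliable ωB97M-V/def2-TZVP puts the reaction energy about 8 kcal/mol lower than B3LYP-D3(BJ)/def2-SVP does, which would make it about -58 kcal/mol for this step. At ωB97M-V/def2-TZVP the median reaction energy for this step's class would be about -59 kcal/mol in place of -50.8 kcal/mol.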